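`CCC(=O)/[C:2](=[C:3](\C)[CH-:5][N+:4]#[C:1]C)[CH3:10]`

How does H10 get from C10 over to C1 in this molecule, and how high is the climb?

Let us begin at the reactant end of the path, where every bond stands as drawn on the left of this scheme: `CCC(=O)/[C:2](=[C:3](\C)[CH-:5][N+:4]#[C:1]C)[CH3:10]>>CCC(=O)[C:2](/[C:3](C)=[CH:5]\[N:4]=[CH:1]\C)=[CH2:10]`. Read the left side atom by atom. C1 carries a methyl group and is drawn with a triple bond to N4, which bears the positive formal charge. N4 is joined to C5, a carbon with one hydrogen and the negative formal charge. C5 is bonded to C3, which carries a methyl group and a double bond to C2. C2 carries the carbonyl group, with its ethyl group, and also C10, a methyl carbon. H10 is one of the three hydrogens on C10.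

The step drawn here, read from left to right, is a [1,6] shift of hydrogen from a methyl group, cis to the dipole on the far carbon of the vinyl group, to the nitrile carbon of a C-vinyl nitrile ylide, giving a 2-azatriene.

Count along the chain C10, C2, C3, C5, N4, C1 and you reach six atoms, with H10 leaving the one end and arriving at the other. On the right side, H10-C1 forms and H10-C10 breaks. C10-C2 rises to a double bond, C3-C5 rises to a double bond, and C2-C3 drops to a single bond. N4-C1 is drawn as a double bond on the right, and the two formal charges are gone. C10 stands there as a methylene end.

Two conventions belong here. For the energies, what follows is electronic energy at B3LYP-D3(BJ)/def2-SVP in the gas phase, with each barrier counted from the minimum at the reactant end of the path, wherever nothing else is named. For the bonds, the bond orders are of Wiberg's kind, in the IAO basis.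

Now look at H10 and its two neighbours, C10 and C1. In the calculation, the point at 23% of the stretch of the path in which the bonds change has an electronic energy at B3LYP-D3(BJ)/def2-SVP in the gas phase of 6.2 kcal/mol above the minimum at the reactant end of the path, with 1.80 Å for H10-C1 (bond order 0.11), 1.13 Å for H10-C10 (0.83).

Where does the transition state lie? The transition state lies at 48% of the stretch of the path in which the bonds change.

How far have the two bonds that form and break come there, in bond order? In the optimised path, the two forming and breaking bonds have made 39% of their change in bond order at the transition state, on average: by that measure (under 40% early, over 60% late) it is early; where it lies on the way, in per cent of the stretch, is another measure.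

How high is the transition state? The calculation gives a barrier that comes to 8.7 kcal/mol above the minimum at the reactant end of the path, in electronic energy at B3LYP-D3(BJ)/def2-SVP in the gas phase. Beside it stands a barrier that comes to 11.1 kcal/mol above the minimum at the reactant end of the path, in electronic energy at ωB97M-V/def2-TZVP//B3LYP-D3(BJ)/def2-SVP in the gas phase.

Turn now to H10 on the product side of the transition state, with C1 as its neighbour and C10 across from it. Here the computed path has this: the point at 99% of the stretch of the path in which the bonds change has an electronic energy at B3LYP-D3(BJ)/def2-SVP in the gas phase of 6.3 kcal/mol below the minimum at the reactant end of the path, with 1.11 Å for H10-C1 (bond order 0.87), 2.01 Å for H10-C10 (0.05).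

At 99% of that stretch the path is not yet at its end: the energy there lies 17.1 kcal/mol above the minimum at the product end of the path. The step has a reaction energy of -23.4 kcal/mol between the minima at the two ends of the path, in electronic energy at B3LYP-D3(BJ)/def2-SVP in the gas phase. This step's reaction energy is better taken from ωB97M-V/def2-TZVP, which on the same geometries gives -31.0 kcal/mol.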